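Bonds to make and break in `C/N=C(/C)N[C:8](O)=[O:4].[H][H]>>C/N=C(/C)N[CH:8](O)[OH:4]`: C8-Ha and O4-Hb are new, Hb-Ha breaks, and C8-O4 drops to a single bond. A class here gathers steps in which the same bonds change; in this step a carbon-hydrogen bond forms, a hydrogen-oxygen bond forms, a hydrogen-hydrogen bond breaks and a carbon-oxygen double bond becomes a single bond; its fellow members are steps that start from two molecules, from a public data set, recomputed here. Membership goes by the changing bonds and by which of them share an atom, not by what else the molecules bear; the largest member has 9 non-hydrogen atoms. One molecule is a carbamic acid. Its carbonyl carbon, C8, has three neighbours as drawn: the doubly bonded O4, a hydroxyl oxygen and a nitrogen that carries one hydrogen. That nitrogen is also bonded to the carbon of an imine, a carbon bearing a methyl group and double-bonded to a second nitrogen, which bears a methyl group of its own. O4 has C8 as its only neighbour. The other molecule is dihydrogen, Hb and Ha, with nothing else attached to either atom. Neither molecule carries a formal charge. Ha and Hb go to the two atoms of C8-O4. At the saddle point C8, O4, Hb and Ha form a ring of four atoms. New in the product: C8 now bears Ha along with the nitrogen and two hydroxyl groups, and O4 is one of those hydroxyl oxygens, with Hb on it. Barriers from the separated molecules, in electronic energy, in the gas phase, on geometries optimised at B3LYP-D3(BJ)/def2-SVP. +2.6 kcal/mol: by so much this step's barrier moves from B3LYP-D3(BJ)/def2-SVP, 72.8 kcal/mol, to ωB97M-V/def2-TZVP, 75.4 kcal/mol. For that change the class's median is +2.1 kcal/mol over 44 steps computed alike; eight of ten lie between +0.9 kcal/mol and +3.1 kcal/mol; this step lies inside that span. What to allow for on a next step of this class computed alike: 1.2 kcal/mol around the barrier at B3LYP-D3(BJ)/def2-SVP with the class's median added, as in eight of ten or more of these steps. Left as it stands, this step's 72.8 kcal/mol at B3LYP-D3(BJ)/def2-SVP lies 2.6 kcal/mol from its barrier at ωB97M-V/def2-TZVP; once the median is added the distance is 0.5 kcal/mol (the sum: 74.9 kcal/mol): within the allowance. The 44 steps counted include this step.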